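I start with the drawing: `CC(=O)[C@:1]1(C)[CH2:3][N:6]1[N:5]=O>>CC(=O)[C:1](C)=[CH2:3].O=[N+:5]=[N-:6]`. C1 carries a methyl group and an acetyl group. C3 is a methylene end with two hydrogens. N6 closes the ring with C1 and C3, and that ring has three atoms. N6 also holds N5, and N5 carries the oxygen as a nitroso group. On the right side, C1 and C3 are joined in an alkene that keeps the methyl group and the acetyl group on C1. N6, N5 and the oxygen leave as a separate molecule.

As drawn, from left to right, this step is a cheletropic loss of nitrous oxide from an N-nitrosoaziridine.

I write down the bond changes. C1-N6 breaks. C3-N6 breaks. C1-C3 rises to a double bond. N6-N5 gains double-bond character. Two bonds break, and the other two pairs of atoms stay joined.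

Now the real question. How high is the barrier of this step? And is that one number? Behind it stands one saddle point, here with the acetyl carbonyl group s-trans to the forming C1-C3 double bond. Before I quote anything I have to fix what I count. What kind of energy, from which zero, at which level, in which medium?

I settle the terms: barriers are counted from the reactant at its lowest located minimum; unless something else is named they are given in electronic energy, in the gas phase, at ωB97M-V/def2-TZVP//B3LYP-D3(BJ)/def2-SVP. On those terms the step has a barrier in electronic energy above the reactant at its lowest located minimum at ωB97M-V/def2-TZVP//B3LYP-D3(BJ)/def2-SVP in the gas phase that comes to 25.1 kcal/mol.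

That is one number for one saddle point. What happens if I hold the structures still and change only the level of theory? I put the levels side by side. Keeping the structures of the saddle point and of the minima on both sides as B3LYP-D3(BJ)/def2-SVP gave them, the barrier in electronic energy above the reactant at its lowest located minimum in the gas phase is 22.1 kcal/mol at B3LYP-D3(BJ)/def2-SVP, 19.8 kcal/mol at B3LYP/6-31G(d), 26.9 kcal/mol at M06-2X/6-311+G(d,p), 26.9 kcal/mol at M06-2X/def2-TZVP and 25.1 kcal/mol at ωB97M-V/def2-TZVP.

I commit to one reference now: the level that produced the geometries. How far do other levels sit from it? Going from B3LYP-D3(BJ)/def2-SVP to B3LYP/6-31G(d)//B3LYP-D3(BJ)/def2-SVP, in electronic energy in the gas phase, lowers the barrier, counted from the reactant at its lowest located minimum, by 2.3 kcal/mol. Next, going from B3LYP-D3(BJ)/def2-SVP to M06-2X/6-311+G(d,p)//B3LYP-D3(BJ)/def2-SVP, in electronic energy in the gas phase, raises the barrier, counted from the reactant at its lowest located minimum, by 4.8 kcal/mol. And going from B3LYP-D3(BJ)/def2-SVP to M06-2X/def2-TZVP//B3LYP-D3(BJ)/def2-SVP, in electronic energy in the gas phase, raises the barrier, counted from the reactant at its lowest located minimum, by 4.8 kcal/mol.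

I pass no judgement between these levels and move on. Where does the step lead?

The path has a reaction energy in electronic energy between the minima at the two ends of the path at B3LYP-D3(BJ)/def2-SVP in the gas phase that comes to -30.4 kcal/mol.

The step has a reaction energy in electronic energy between the minima at the two ends of the path at ωB97M-V/def2-TZVP//B3LYP-D3(BJ)/def2-SVP in the gas phase that comes to -28.2 kcal/mol.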